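`FC[C:6](CF)=[O+:3][O-:7].[OH2:8]`

Two fluoromethyl groups sit on C6, the reacting carbon of the first molecule in `FC[C:6](CF)=[O+:3][O-:7].[OH2:8]>>FC[C:6](CF)([O:3][OH:7])[OH:8]`. As drawn, from left to right, this step is an addition of the O-H bond of a single water or alcohol molecule across a carbonyl oxide, computed in the gas phase. That first molecule, `[O-:7][O+:3]=[C:6](CF)CF`, has a terminal oxygen O7 with a formal negative charge and, next to it, O3 with a formal positive charge, doubly bonded to C6. The second molecule, `[OH2:8]`, is water, whose oxygen O8 holds the hydrogen H8 that takes part in the step. The right side is the single molecule `[OH:7][O:3][C:6]([OH:8])(CF)CF`, which carries no formal charges. Two bonds are new on that side: C6-O8 forms at the carbon, and O7-H8 forms at the terminal oxygen. O8-H8 breaks, the one bond that is gone. C6-O3 drops to a single bond, and C6 then bears four single bonds. O8 ends as a hydroxy group on C6, and O7, now bonded to the former H8, completes a hydroperoxy group attached to C6 through O3. Throughout this class two molecules become one; both reaction energies are taken between the separate, relaxed molecules of the two sides, the reactant side's energy being taken off the product side's; everything here is at B3LYP-D3(BJ)/def2-SVP in the gas phase, the geometries and harmonic frequencies too; each species counts as an ideal gas at 1 atm, 298.15 K. This step's reaction energy: -51.3 kcal/mol in electronic energy, -36.0 kcal/mol in free energy; the correction is +15.3 kcal/mol. +11.9 kcal/mol is the entropy term by itself: two freely moving molecules have become one, which trades translation and rotation for vibration; the rest of the correction, +3.4 kcal/mol, is zero-point energy and thermal enthalpy. For the 22,021 computed steps of whatever class in which two molecules become one, the largest with 28 non-hydrogen atoms, +18.1 kcal/mol is the median correction, and from +16.1 kcal/mol to +19.7 kcal/mol lie four in five; for a step whose class is not counted, that gives: electronic reaction energy plus 18.1 kcal/mol, margin 2.0 kcal/mol. The margin is too narrow for some kinds of joining, though, whose correction is only about 15 kcal/mol. In this one class 95 steps are counted: median correction +15.4 kcal/mol, four fifths of them between +13.6 kcal/mol and +16.6 kcal/mol; the step told here stands inside that range. With the class known, add 15.4 kcal/mol to a further step's electronic reaction energy to get the one in free energy, with a margin of 1.8 kcal/mol, as far as that range reaches from the median; the two margins come from how far the corrections scatter; the error of the level itself is in neither. On this step, by the count of molecules alone, -51.3 kcal/mol plus 18.1 kcal/mol gives -33.2 kcal/mol, 2.8 kcal/mol from the computed -36.0 kcal/mol: outside the count's margin of 2.0 kcal/mol. With the class known, -51.3 kcal/mol plus 15.4 kcal/mol comes to -35.9 kcal/mol, which leaves 0.1 kcal/mol to the computed -36.0 kcal/mol, inside the class's margin of 1.8 kcal/mol; of the two the class's rule lands nearer.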